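`C[CH:9]=[N+:5]=[N-:1].C[C:2]#[C:8]C1OCCO1`

Five atoms form the ring I have to watch: C9, N5, N1, C8 and C2. I write the step down as drawn, and I read everything from it.

`C[CH:9]=[N+:5]=[N-:1].C[C:2]#[C:8]C1OCCO1>>C[C@H:9]1[N:5]=[N:1][C:8](C2OCCO2)=[C:2]1C`

As drawn, from left to right, this step is a 1,3-dipolar cycloaddition of a diazo compound to an alkyne.

Now the left side. In `C[CH:9]=[N+:5]=[N-:1]`, C9 carries a methyl group and one hydrogen. C9 is joined to N5, and N5 to N1. N5 bears the formal plus charge, N1 the formal minus charge. N1 is the terminal atom of that chain. In `C[C:2]#[C:8]C1OCCO1`, C2 and C8 are the two carbons of the triple bond. C2 carries a methyl group. C8 carries the dioxolane ring, bound through the ring carbon between its two oxygens.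

Now the right side. `C[C@H:9]1[N:5]=[N:1][C:8](C2OCCO2)=[C:2]1C` holds the new ring: C9, N5, N1, C8, C2, closing back on C9. C9 keeps its hydrogen and its methyl group. C2 keeps its methyl group. C8 keeps the dioxolane ring. N5 and N1 share a double bond in the drawn ring.

I commit to the bookkeeping. Two bonds form: C9-C2 and N1-C8. C9-N5 drops to a single bond. C2-C8 drops to a double bond. That much the drawing tells me. It leaves open where the transition state lies, how high it stands, and how far the two new bonds have come there. I take those in turn, walking the path from the reactant end.

I fix my terms now. Unless the sentence names something else, read every energy as electronic energy at B3LYP-D3(BJ)/def2-SVP in the gas phase and every barrier as measured from the complex of the two partners. By bond order is meant the Wiberg bond order in the IAO basis, by charge the IAO charge. The path runs in one stage.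

My eye goes to two pairs of atoms: C9 with C2, N1 with C8. 25% into the stretch of the path in which the bonds change, the electronic energy at B3LYP-D3(BJ)/def2-SVP in the gas phase stands at 18.6 kcal/mol above the complex of the two partners; C9-C2 is 2.37 Å long (bond order 0.21), N1-C8 is 2.37 Å long (0.18).

Where does the transition state lie? The transition state lies at 31% of the stretch of the path in which the bonds change.

How high does it stand? The calculation finds a barrier of 19.0 kcal/mol in electronic energy above the complex of the two partners at B3LYP-D3(BJ)/def2-SVP in the gas phase. Beside it stands a barrier of 19.8 kcal/mol in electronic energy above the complex of the two partners at ωB97M-V/def2-TZVP//B3LYP-D3(BJ)/def2-SVP in the gas phase.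

How far have the two new bonds come at the transition state? The two forming bonds have made 25% of their change in bond order at the transition state, on average: by that measure (under 40% early, over 60% late) it is early; where it lies on the way, in per cent of the stretch, is another measure.

I walk on and turn to the same pairs again: C9 with C2, N1 with C8. 74% into the stretch of the path in which the bonds change, the electronic energy at B3LYP-D3(BJ)/def2-SVP in the gas phase stands at 11.1 kcal/mol below the complex of the two partners; C9-C2 is 1.72 Å long (bond order 0.86), N1-C8 is 1.88 Å long (0.75). The path goes on beyond the point at 74% of that stretch: the energy there is still 39.0 kcal/mol above the minimum at the product end of the path. The calculation gives a reaction energy that comes to -50.1 kcal/mol in electronic energy between the minima at the two ends of the path at B3LYP-D3(BJ)/def2-SVP in the gas phase.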